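Student: If propene and this formate of hydroxylamine swap partners, what happens along the way, and how high is the climb?

Start with what the drawings show. In `C=[CH:7]C` the carbon C7 is the inner carbon of the double bond; it carries a methyl group, the methylene end of the alkene, and the hydrogen H7. In `N[O:4][CH:8]=O` the carbon C8 is a formyl carbon, doubly bonded to one oxygen and singly bonded to O4, and O4 in turn carries an amino group. The products are `C=[C:7](C)[CH:8]=O` and `N[OH:4]`. Reading one side against the other, C7-C8 forms and H7-O4 forms, while C7-H7 breaks and C8-O4 breaks. The four reacting atoms C7, H7, O4 and C8 make up a ring of four atoms at the transition state.

Here is what somebody might say who sees only these drawings. The forecaster reasoned that a ring this small would be costly to reach. It reasoned that pulling a hydrogen off an alkene carbon should add to the cost. The forecaster thought the methyl group on C7 and the amino group on O4 would help somewhat, but it expected this help to fall short of the cost. On the sequence, the forecaster pictured the carbon-carbon contact developing at the start, and it thought that this would loosen C8-O4. The forecaster argued that H7 would leave only once O4 was free to take it, so that H7-O4 should come afterwards. It therefore expected a path in two stages under one barrier, heavy atoms and then hydrogen. The forecaster judged that the transition state would be central.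

Now walk the computed path. Two conventions are needed beforehand: the level is B3LYP-D3(BJ)/def2-SVP in the gas phase and the energies are given in electronic energy, unless something else is named; a barrier is counted from the complex of the two partners. Likewise, charges are IAO charges and bond orders are Wiberg bond orders in the IAO basis.

Stop on the way up and look at all four sides of the ring at once: 25% into the stretch of the path in which the bonds change, the electronic energy at B3LYP-D3(BJ)/def2-SVP in the gas phase stands at 47.6 kcal/mol above the complex of the two partners; C7-C8 is 2.13 Å long (bond order 0.16), H7-O4 is 1.62 Å long (0.06), C7-H7 is 1.09 Å long (0.78), C8-O4 is 1.56 Å long (0.81).

Where is the top? In the calculation, the transition state lies at 48% of the stretch of the path in which the bonds change. As for that position, the blind forecast that the transition state would be central holds: judged by how far the bond changes have come, the transition state is central.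

The height of that top is a barrier of 69.0 kcal/mol in electronic energy above the complex of the two partners at B3LYP-D3(BJ)/def2-SVP in the gas phase. On the same geometry, the second method yields a barrier of 73.8 kcal/mol in electronic energy above the complex of the two partners at ωB97M-V/def2-TZVP//B3LYP-D3(BJ)/def2-SVP in the gas phase. Set against the number named from the drawings alone, the blind forecast of 60.0 kcal/mol for the barrier in electronic energy above the complex of the two partners at B3LYP-D3(BJ)/def2-SVP in the gas phase lies 9.0 kcal/mol under the calculated value.

Next, ask where each of the two bonds to O4 passes the midpoint of its own change. For the breaking one, C8-O4 reaches half of its change at 47% of the stretch of the path in which the bonds change. For the forming one, H7-O4 reaches half of its change at 50% of that stretch. The sequence: the blind forecast that C8-O4 would change before H7-O4 along the path does not hold: along the path C8-O4 and H7-O4 change together. The forecast that the path would run in two stages does not hold: the path runs in one stage.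

Finally, stop once more beyond the top and look at where H7 now sits and at what remains between C8 and O4: 74% into the stretch of the path in which the bonds change, the electronic energy at B3LYP-D3(BJ)/def2-SVP in the gas phase stands at 35.9 kcal/mol above the complex of the two partners; C7-C8 is 1.71 Å long (bond order 0.86), H7-O4 is 0.98 Å long (0.80), C7-H7 is 1.99 Å long (0.04), C8-O4 is 1.85 Å long (0.31).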